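`Br/[CH:3]=[CH:5]/[CH:7]=[CH2:2].CO/[CH:8]=[CH:4]/C=O`

Six carbon atoms, C2, C7, C5, C3, C4 and C8, make up the ring in which every bond of this step changes at the saddle point. Four of them belong to the diene `C=C/C=C/Br`, whose labelled form is `Br/[CH:3]=[CH:5]/[CH:7]=[CH2:2]`: C3 bears the bromine and C2 is the methylene end. The other two belong to `CO/[CH:8]=[CH:4]/C=O`, where C8 bears the methoxy group and C4 the aldehyde group. Two bonds form: C2-C8 is a new bond, and C3-C4 is a new bond. Within the diene, C2-C7 drops to a single bond and C5-C3 drops to a single bond, while C7-C5 rises to a double bond. In the second molecule, C8-C4 drops to a single bond. The product `CO[C@H]1CC=C[C@@H](Br)[C@@H]1C=O` is a cyclohexene that carries the methoxy group, the aldehyde group and the bromine on three neighbouring ring carbons. The transition state was located with the diene s-cis and in the exo arrangement, and the geometries of all stationary points come from B3LYP-D3(BJ)/def2-SVP.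

How high is the barrier on these structures, and what is the energy of the reaction? A convention is needed at this point: what follows is electronic energy at B3LYP-D3(BJ)/def2-SVP in the gas phase wherever nothing else is named, with each barrier counted from the separated molecules. The optimised structures yield a barrier in electronic energy above the separated molecules at B3LYP-D3(BJ)/def2-SVP in the gas phase that comes to 17.2 kcal/mol. For the step as a whole the same calculation has a reaction energy in electronic energy between the separate, relaxed molecules of the two sides at B3LYP-D3(BJ)/def2-SVP in the gas phase that comes to -36.3 kcal/mol.

How far does the number differ when other levels are applied as single points to the same set of structures? The case is taken here in the order of the names, beginning with the level that keeps the functional and its correction and exchanges the basis set. There one finds a barrier in electronic energy above the separated molecules at B3LYP-D3(BJ)/6-31G(d)//B3LYP-D3(BJ)/def2-SVP in the gas phase that comes to 16.7 kcal/mol, and going from B3LYP-D3(BJ)/def2-SVP to B3LYP-D3(BJ)/6-31G(d)//B3LYP-D3(BJ)/def2-SVP, in electronic energy in the gas phase, moves the barrier, counted from the separated molecules, by 0.5 kcal/mol, which counts as about the same. The accompanying value for the step is a reaction energy in electronic energy between the separate, relaxed molecules of the two sides at B3LYP-D3(BJ)/6-31G(d)//B3LYP-D3(BJ)/def2-SVP in the gas phase that comes to -37.1 kcal/mol.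

Next stands the level whose name lacks the correction term. It yields a barrier in electronic energy above the separated molecules at B3LYP/6-31G(d)//B3LYP-D3(BJ)/def2-SVP in the gas phase that comes to 27.9 kcal/mol; going from B3LYP-D3(BJ)/def2-SVP to B3LYP/6-31G(d)//B3LYP-D3(BJ)/def2-SVP, in electronic energy in the gas phase, raises the barrier, counted from the separated molecules, by 10.7 kcal/mol. Beside it stands a reaction energy in electronic energy between the separate, relaxed molecules of the two sides at B3LYP/6-31G(d)//B3LYP-D3(BJ)/def2-SVP in the gas phase that comes to -27.8 kcal/mol.

Two levels with the triple-zeta basis set remain. The single point for the one that retains a correction term returns a barrier in electronic energy above the separated molecules at PBE0-D3(BJ)/def2-TZVP//B3LYP-D3(BJ)/def2-SVP in the gas phase that comes to 18.6 kcal/mol, and going from B3LYP-D3(BJ)/def2-SVP to PBE0-D3(BJ)/def2-TZVP//B3LYP-D3(BJ)/def2-SVP, in electronic energy in the gas phase, raises the barrier, counted from the separated molecules, by 1.4 kcal/mol. Its value for the whole step is a reaction energy in electronic energy between the separate, relaxed molecules of the two sides at PBE0-D3(BJ)/def2-TZVP//B3LYP-D3(BJ)/def2-SVP in the gas phase that comes to -38.9 kcal/mol. The remaining level has a barrier in electronic energy above the separated molecules at M06-2X/def2-TZVP//B3LYP-D3(BJ)/def2-SVP in the gas phase that comes to 23.2 kcal/mol and a reaction energy in electronic energy between the separate, relaxed molecules of the two sides at M06-2X/def2-TZVP//B3LYP-D3(BJ)/def2-SVP in the gas phase that comes to -36.0 kcal/mol. Against the level of the geometry, going from B3LYP-D3(BJ)/def2-SVP to M06-2X/def2-TZVP//B3LYP-D3(BJ)/def2-SVP, in electronic energy in the gas phase, raises the barrier, counted from the separated molecules, by 6.0 kcal/mol.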